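Put yourself in the forecaster's seat. What could it see? It saw the two structures, the product and the bonds that change. What could it not see? It had no energy, no length and no bond order from any calculation, and for the moment neither do you. Here is the reaction as drawn: `Br/[CH:6]=[CH:2]/[CH:4]=[CH2:7].CO[C:9]1=[CH:8]CCC1=O>>CO[C@@:9]12C(=O)CC[C@@H:8]1[CH2:7][CH:4]=[CH:2][C@H:6]2Br`.

As drawn, from left to right, this step is a Diels-Alder reaction.

Partner A is `[CH2:7]=[CH:4]/[CH:2]=[CH:6]/Br`, which bears C2, C4, C6 and C7, and partner B is `CO[C:9]1=[CH:8]CCC1=O`, which bears C8 and C9.

What can you read off the drawing? In partner A, C7 is the bare methylene end and C6 carries the bromine. In partner B, C9 carries the methoxy group and stands next to the ketone carbon, while C8 carries one hydrogen. C8 and C9 both belong to a five-membered ring. Two bonds form, C7-C8 and C6-C9, and they close a new six-membered ring fused to the five-membered one. C4-C2 rises to a double bond, while C7-C4, C2-C6 and C8-C9 each drop to a single bond.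

What would someone make of that from the structures alone? The forecaster reasoned that the ketone would pull electron density out of the alkene of partner B. It thought the methoxy group on C9 would push density back in, and it judged that the bromine would matter little either way. The forecaster expected a barrier above that of a well-activated partner, and it reasoned that turning two molecules into one should add an entropic cost on top.

Where should the new bonds stand? The forecaster argued that C6-C9 would stay long because both of its ends carried substituents and C9 would become a quaternary centre. The forecaster reasoned that C8 would be the more electrophilic end of the alkene, so C7-C8 should be clearly shorter. And the transition state as a whole? The forecaster pictured partial bonding at both ends and judged the transition state to be central.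

Now turn to the calculation, one item at a time. The optimised structure has C7-C8 measuring 1.99 Å at the transition state. The forecast of 2.15 Å for C7-C8 is 0.16 Å longer than the calculated value. What about the other bond? In the calculation you find C6-C9 measuring 2.76 Å. The forecast of 2.45 Å for C6-C9 is 0.31 Å shorter than the calculated value. For scale, set beside those C7-C8 measuring 1.53 Å at the product end of the path and C6-C9 measuring 1.56 Å.

For a second measure, by bond order is meant the Wiberg bond order in the IAO basis, by charge the IAO charge. How far have the two new bonds come? The calculation assigns a bond order of 0.52 for C7-C8 at the transition state and a bond order of 0.14 for C6-C9. C7-C8 has covered 51% of the way to its product bond order, and C6-C9 has covered 14% of the way to its product bond order. On average the two forming bonds stand at 33% of their change in bond order. The blind forecast that the transition state would be central does not hold: the saddle point is early.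

What of the bonds that were already there? Along the chain of partner A you meet a bond order of 1.40 for C7-C4 at the transition state, a bond order of 1.35 for C4-C2 and a bond order of 1.56 for C2-C6. The alkene of partner B stands at a bond order of 1.31 for C8-C9. As for the sequence, along the path C7-C8 changes before C6-C9, and the path has a single stage.

That leaves the energies, and what follows is free energy (harmonic, 1 atm) at B3LYP-D3(BJ)/def2-SVP in the gas phase, with each barrier counted from the separated molecules, wherever nothing else is named. This step's numbers are for its exo transition state. Where do the frontier orbitals of the two partners stand? The gap from the HOMO of partner A to the LUMO of partner B, 5.1 eV, and the gap from the HOMO of partner B to the LUMO of partner A, 5.0 eV, are about the same.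

Where does the step end? It ends with a reaction energy of -19.4 kcal/mol in free energy (harmonic, 1 atm) between the separate, relaxed molecules of the two sides at B3LYP-D3(BJ)/def2-SVP in the gas phase. And the climb on the way there? Begin with the cost of deformation, which you can take one partner at a time. The calculation requires 18.7 kcal/mol of electronic energy to distort partner A into its transition-state shape at B3LYP-D3(BJ)/def2-SVP in the gas phase. Partner B takes 12.8 kcal/mol of electronic energy to distort partner B into its transition-state shape at B3LYP-D3(BJ)/def2-SVP in the gas phase. Opposite these stands an electronic interaction energy of -20.5 kcal/mol between the two distorted partners at the transition state at B3LYP-D3(BJ)/def2-SVP in the gas phase. The 18.7 kcal/mol of electronic energy to distort partner A, the 12.8 kcal/mol of electronic energy to distort partner B and the electronic interaction energy of -20.5 kcal/mol between them add up to the barrier of 11.0 kcal/mol in electronic energy above the separated molecules at B3LYP-D3(BJ)/def2-SVP in the gas phase.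

One number remains. The full climb comes out as a 26.7 kcal/mol barrier in free energy (harmonic, 1 atm) above the separated molecules at B3LYP-D3(BJ)/def2-SVP in the gas phase. The blind forecast of 31.0 kcal/mol for the barrier in free energy (harmonic, 1 atm) above the separated molecules at B3LYP-D3(BJ)/def2-SVP in the gas phase lies 4.3 kcal/mol over the calculated value. With the geometries unchanged, a better level, ωB97M-V/def2-TZVP, gives this step an electronic barrier of 20.3 kcal/mol.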